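The bonds to make in `C[C:8](C)=[S+:3][O-:1].C1COC([C:7]#[CH:4])O1>>C[C:8]1(C)[S:3][O:1][CH:4]=[C:7]1C1OCCO1` are C8-C7 and O1-C4, and none is drawn as breaking. The step drawn here, read from left to right, is a 1,3-dipolar cycloaddition of a sulfine (a thiocarbonyl oxide) to an alkyne. In the sulfine, C8 carries two methyl groups and a double bond to S3; S3 bears the formal positive charge and the terminal oxygen O1 the formal negative one. Worth noting for later: the two ends of this unit are C8 and O1, with S3 in the middle. In the alkyne, C4 is the terminal carbon with its one hydrogen, and C7 is the internal carbon, attached to the acetal carbon of a five-membered ring holding two oxygen atoms. The carbon end of the sulfine goes to the substituted alkyne carbon, the oxygen end to the terminal one. C8-S3 drops to a single bond, and C7-C4, triple in the alkyne, is a double bond in the product. New in the product is a five-membered ring of C8, S3, O1, C4 and C7, with both formal charges gone: C8 now bears S3, C7 and its two methyl groups, and C4 bears O1 and its hydrogen. Gas phase, electronic energies, barriers from the complex of the two partners; the geometries come from B3LYP-D3(BJ)/def2-SVP. At B3LYP/def2-SVP this step's barrier is 24.2 kcal/mol, at B3LYP-D3(BJ)/def2-SVP 20.7 kcal/mol: a move by -3.5 kcal/mol. In its class 50 steps are computed alike, median move -2.9 kcal/mol; eight of ten of those steps lie between -4.0 kcal/mol and -1.4 kcal/mol: this step lies inside that span. For a next step computed alike, put the B3LYP-D3(BJ)/def2-SVP barrier at the B3LYP/def2-SVP barrier plus the class's median, allowance 1.5 kcal/mol: among the steps counted the allowance covered eight of ten or more. Left as they are, this step's two barriers are 3.5 kcal/mol apart; the sum with the median is 21.3 kcal/mol, 0.6 kcal/mol the distance left: within the allowance. This step belongs to the 50 steps counted.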